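In `C[SiH:9](C)[O:6]/[CH:7]=[CH:5]\[C:1](C1CC1)=[O:2]>>C[SiH:9](C)[O:2]/[C:1](C1CC1)=[CH:5]\[CH:7]=[O:6]`, the bond to be made is O2-Si9 and the bond to be broken is O6-Si9. As drawn, from left to right, this step is a 1,5-shift of a silyl group between the two oxygens of a silyl enol ether of a 1,3-dicarbonyl compound.

The reactant `C[SiH:9](C)[O:6]/[CH:7]=[CH:5]\[C:1](=[O:2])C1CC1` has a backbone that runs from O6 through C7 and C5 to C1 and on to O2, with three carbons between the two oxygens. Silicon is attached at one end of this chain. Si9 bears two methyl groups and one hydrogen, and O6 is its fourth neighbour. O6 is joined to C7 by a single bond. C7 carries one hydrogen and is joined to C5 by a double bond. C5 also carries one hydrogen and is joined to C1 by a single bond. On the C5-C7 double bond, O6 and C1 are drawn on the same side. C1 is a ketone carbon: it holds O2 by a double bond and bears a cyclopropyl group, which is attached in the same way on both sides of the reaction. O2 has no bond to silicon in the reactant. Neither species carries a formal charge, and the two are isomers.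

The transfer of Si9 is accompanied by changes along the backbone. C5-C7 drops to a single bond, and C1-C5 rises to a double bond. O2-C1 drops to a single bond, and C7-O6 rises to a double bond. The product `C[SiH:9](C)[O:2]/[C:1](=[CH:5]\[CH:7]=[O:6])C1CC1` has the new bond from Si9 to O2 and a new double bond from C1 to C5, with O2 and C7 drawn on the same side of it. C1 now bears O2, the cyclopropyl group and C5, and C7 is an aldehyde carbon bearing O6 and one hydrogen.

Geometries from B3LYP-D3(BJ)/def2-SVP; on them electronic energies in the gas phase, barriers from the reactant at its lowest located minimum. From B3LYP/def2-SVP to B3LYP-D3(BJ)/def2-SVP this step's barrier goes from 8.2 kcal/mol to 7.4 kcal/mol: by -0.8 kcal/mol. Of its class 49 steps are computed alike: for them that move has a median of -0.3 kcal/mol, and eight of ten lie between -0.8 kcal/mol and +0.5 kcal/mol: this step lies at the lower edge of that span. A small median move, -0.3 kcal/mol: on a next step of this class computed alike allow for 0.8 kcal/mol around the barrier at B3LYP/def2-SVP with the median added: so near the sum came to the barrier at B3LYP-D3(BJ)/def2-SVP in eight of ten or more of these steps. On this step itself 8.2 kcal/mol with the median added gives 7.9 kcal/mol, 0.5 kcal/mol from the 7.4 kcal/mol at B3LYP-D3(BJ)/def2-SVP: within that allowance.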